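What happens to a cycloaddition when you swap the methyl group on the alkene for a cyanomethyl group, and nothing else?

Start with the methyl member: `C[N+:1](=[CH2:7])[N-:5]C(=O)C(F)(F)F.C[CH:2]=[CH2:4]>>C[N:1]1[CH2:7][C@@H:2](C)[CH2:4][N:5]1C(=O)C(F)(F)F`. You have the dipole `C[N+:1](=[CH2:7])[N-:5]C(=O)C(F)(F)F` and the alkene `C[CH:2]=[CH2:4]`. Two bonds form, C7-C2 and N5-C4, and in the same step C7-N1 drops to a single bond and C2-C4 drops to a single bond. The product `C[C@@H]1CN(C)N(C(=O)C(F)(F)F)C1` has a five-membered ring.

Now the cyanomethyl member: `C[N+:1](=[CH2:7])[N-:5]C(=O)C(F)(F)F.N#CC[CH:2]=[CH2:4]>>C[N:1]1[CH2:7][C@@H:2](CC#N)[CH2:4][N:5]1C(=O)C(F)(F)F`. The dipole is untouched, and the alkene is now `N#CC[CH:2]=[CH2:4]`.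

Can you see where the change stands? It stands on C2, an atom that takes on a new bond, C7-C2. The cyano group itself is attached to the carbon next to C2. C4, the other end of the alkene, carries hydrogens in both members, and it takes on the new bond N5-C4.

So you have three open questions. Does the barrier move? Does the bond at C2 respond, or the bond at the other end of the alkene? Does the end point of the step change?

Take the barrier. One convention comes here: unless something else is named, an energy here is an electronic energy at ωB97M-V/def2-TZVP on geometries from B3LYP-D3(BJ)/def2-SVP in the gas phase and a barrier is counted from the separated molecules. The calculation finds that going from the methyl member to the cyanomethyl member lowers the barrier in electronic energy above the separated molecules at ωB97M-V/def2-TZVP//B3LYP-D3(BJ)/def2-SVP in the gas phase by 1.9 kcal/mol, from 13.1 kcal/mol to 11.2 kcal/mol. For comparison, the barrier in electronic energy above the separated molecules at B3LYP-D3(BJ)/def2-SVP in the gas phase for the cyanomethyl member, 4.3 kcal/mol, is lower than that for the methyl member, 6.6 kcal/mol.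

Now look at each transition state. The methyl member has lengths of 2.20 Å for C7-C2 and 2.29 Å for N5-C4 at the transition state of the methyl member. The cyanomethyl member has lengths of 2.21 Å for C7-C2 and 2.21 Å for N5-C4 at the transition state of the cyanomethyl member.

Begin at C2, the carbon with the group on it, and keep in mind that the bond orders are of Wiberg's kind, in the IAO basis, at B3LYP-D3(BJ)/def2-SVP. Setting the two optimised structures side by side, the two members are about the same in the C7-C2 distance, the share of its change in bond order that C7-C2 has made and the share of its change in bond order that N5-C4 has made, all at the transition state.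

What about the bond at C4? Here N5-C4 at the transition state of the cyanomethyl member, 2.21 Å, is shorter than that bond at the transition state of the methyl member, 2.29 Å.

How far along the path do these saddle points stand? The transition state is early in both members.

And where does the step end? In the calculation, the reaction energy in electronic energy between the separate, relaxed molecules of the two sides at ωB97M-V/def2-TZVP//B3LYP-D3(BJ)/def2-SVP in the gas phase for the methyl member, -45.2 kcal/mol, and that for the cyanomethyl member, -45.6 kcal/mol, are about the same.

Do the bond lengths at the transition state go with the barrier?

In this pair the lower barrier in electronic energy above the separated molecules at ωB97M-V/def2-TZVP//B3LYP-D3(BJ)/def2-SVP in the gas phase goes with the shorter N5-C4 distance at the transition state.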